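The first thought on seeing `COC(=O)[N:6]=[N+:1]=[N-:5].Clc1cccc([C:7]#[CH:9])c1>>COC(=O)[n:6]1[n:1][n:5][cH:9][c:7]1-c1cccc(Cl)c1` would be that a linear azide group and a linear triple bond should both have to bend appreciably before any ring can close. The step drawn here, read from left to right, is a 1,3-dipolar cycloaddition of an azide to an alkyne. Partner A is `COC(=O)[N:6]=[N+:1]=[N-:5]`, which bears N1, N5 and N6, and partner B is `[CH:9]#[C:7]c1cccc(Cl)c1`, which bears C7 and C9. In the drawing, N6 carries the ester group, N1 stands in the middle of the nitrogen chain and N5 is its free terminal atom. C7 carries the chlorophenyl ring, and C9 is the terminal alkyne carbon with its hydrogen. Two bonds form, N6-C7 and N5-C9. This pairing joins the nitrogen with the ester group to the carbon with the aryl ring, and it joins the terminal nitrogen to the terminal carbon. The product `COC(=O)n1nncc1-c1cccc(Cl)c1` holds a ring of five atoms, with the ester group and the chlorophenyl ring on neighbouring ring atoms.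

The forecaster reasoned that the ester group should draw electron density out of the azide and make it a better acceptor toward the alkyne. It reasoned that the aryl ring should spread the filled orbital of the alkyne and make C7 the richer carbon, though this ranking is probably mistaken, since the richer carbon of an arylacetylene is usually the terminal one, here C9. The forecaster judged that this pairing should ease the climb somewhat, and that the lack of a catalyst and the bending of both linear groups should still cost energy. For the two contacts, the forecaster reasoned that N5-C9 should be the shorter partial bond because it joins two terminal atoms. It argued that N6-C7 should be noticeably longer because it brings the nitrogen with the ester group next to the carbon with the aryl ring. The forecaster concluded that the transition state should be central, because the forming bonds should still be long while the two molecules should be only partly bent.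

The saddle point of the calculation has a single imaginary frequency of 392i cm-1, and the path has a single stage. N5-C9 makes up 78% of the stretching of the two forming bonds in the imaginary mode, and N6-C7 makes up 22% of the stretching of the two forming bonds in the imaginary mode. Consider the contact between the two chain ends. The optimised structure has N5-C9 at 2.02 Å at the transition state. The forecast of 2.12 Å for N5-C9 came out 0.10 Å too long, which counts as a hit. The other contact joins the two substituted atoms, and there the saddle point shows N6-C7 at 2.32 Å. The forecast of 2.34 Å for N6-C7 came out 0.02 Å too long, which counts as a hit. The finished ring has N5-C9 at 1.37 Å at the product end of the path and N6-C7 at 1.38 Å.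

How far have the bonds come at the saddle point? Here charges are IAO charges and bond orders are Wiberg bond orders in the IAO basis, at B3LYP-D3(BJ)/def2-SVP. The two new contacts carry an N5-C9 bond order of 0.38 at the transition state and an N6-C7 bond order of 0.22. The azide chain and the alkyne carry an N1-N5 bond order of 2.12 and a C7-C9 bond order of 2.45. N5-C9 stands at 29% of its change in bond order, and N6-C7 stands at 19% of its change in bond order. On average the two forming bonds stand at 24% of their change in bond order. The blind forecast that the transition state would be central does not hold: the transition state is early. Along the reaction coordinate, along the path N5-C9 changes before N6-C7.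

Energies enter next, under one convention: unless the sentence names something else, read every energy as electronic energy at ωB97M-V/def2-TZVP on geometries from B3LYP-D3(BJ)/def2-SVP in the gas phase and every barrier as measured from the separated molecules. The frontier orbitals of partner A comprise the HOMO of partner A at -8.1 eV at B3LYP-D3(BJ)/def2-SVP and the LUMO of partner A at -1.5 eV at B3LYP-D3(BJ)/def2-SVP. Those of partner B comprise the HOMO of partner B at -6.7 eV at B3LYP-D3(BJ)/def2-SVP and the LUMO of partner B at -1.4 eV at B3LYP-D3(BJ)/def2-SVP. The gap from the HOMO of partner B to the LUMO of partner A at B3LYP-D3(BJ)/def2-SVP, 5.3 eV, is smaller than the gap from the HOMO of partner A to the LUMO of partner B at B3LYP-D3(BJ)/def2-SVP, 6.7 eV. Charge moves accordingly across the contacts: partner B has given up 0.09 e of charge at the transition state, and partner A has taken up 0.09 e of charge at the transition state.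

The price of reaching the saddle point can be split between the partners. The electronic distortion energy of partner A at B3LYP-D3(BJ)/def2-SVP in the gas phase, 21.1 kcal/mol, is larger than that of partner B, 9.0 kcal/mol. Against this price stands an electronic interaction energy of -17.2 kcal/mol between the two distorted partners at the transition state at B3LYP-D3(BJ)/def2-SVP in the gas phase. The 21.1 kcal/mol of electronic energy to distort partner A, the 9.0 kcal/mol of electronic energy to distort partner B and the electronic interaction energy of -17.2 kcal/mol between them add up to the barrier of 12.9 kcal/mol in electronic energy above the separated molecules at B3LYP-D3(BJ)/def2-SVP in the gas phase. Between the two ends of the path lies a reaction energy of -63.1 kcal/mol between the separate, relaxed molecules of the two sides, in electronic energy at ωB97M-V/def2-TZVP//B3LYP-D3(BJ)/def2-SVP in the gas phase. For the climb itself, the calculation gives a barrier that comes to 21.1 kcal/mol above the separated molecules, in electronic energy at ωB97M-V/def2-TZVP//B3LYP-D3(BJ)/def2-SVP in the gas phase. The blind forecast of 23.0 kcal/mol for the barrier in electronic energy above the separated molecules at ωB97M-V/def2-TZVP//B3LYP-D3(BJ)/def2-SVP in the gas phase came out 1.9 kcal/mol too high, which counts as a hit.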